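Which groups sit on the reacting atoms? In `CO[C:9](=[CH2:6])/[CH:3]=[CH:7]/C.C[C:8]#[C:5]C#N>>CO[C:9]1=[CH:3][C@@H:7](C)[C:5](C#N)=[C:8](C)[CH2:6]1` the diene carries a methoxy group on C9 and a methyl group on C7, and C6 is a methylene end. The alkyne `C[C:8]#[C:5]C#N` has a methyl group on C8 and a cyano group on C5. Two bonds form, C6-C8 and C7-C5. The product holds a six-membered ring.

What is changed? The acetoxy member starts from the diene `[CH2:6]=[C:9](/[CH:3]=[CH:7]/OC(C)=O)OC` and meets the same alkyne. Its C7 bears an acetoxy group, attached through oxygen, where the methyl member has its methyl group. The change therefore sits directly on an atom that takes on a new bond.

What should that change do to the barrier? The forecaster reasoned that the methoxy group on C9 would make C6 nucleophilic. It thought the acetyl would weaken the donation from the oxygen on C7. Even so, it reasoned that this oxygen would push more electron density onto C6 than a methyl group. The forecaster expected this push to reinforce the effect of the methoxy group. It judged both groups to be weak donors, and it expected the shared methoxy and cyano groups to supply the main activation. It concluded that the acetoxy member would have the lower barrier, with a modest gap between the two.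

What follows is electronic energy at ωB97M-V/def2-TZVP on geometries from B3LYP-D3(BJ)/def2-SVP in the gas phase, with each barrier counted from the separated molecules, wherever nothing else is named. The blind forecast that the acetoxy member would have the lower barrier holds: the barrier in electronic energy above the separated molecules at ωB97M-V/def2-TZVP//B3LYP-D3(BJ)/def2-SVP in the gas phase for the methyl member, 23.2 kcal/mol, is higher than that for the acetoxy member, 20.8 kcal/mol. In the calculation, the barrier in electronic energy above the separated molecules at ωB97M-V/def2-TZVP//B3LYP-D3(BJ)/def2-SVP in the gas phase of the acetoxy member lies 2.4 kcal/mol below that of the methyl member. On the size of that gap, the blind forecast of 1.5 kcal/mol for the gap by which the acetoxy member would lie below the other, both barriers taken in electronic energy above the separated molecules at ωB97M-V/def2-TZVP//B3LYP-D3(BJ)/def2-SVP in the gas phase, came out 0.9 kcal/mol too small, which counts as a hit.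

The transition states come next. The changed group sits on one end of C7-C5, and that is the bond to ask about. By bond order is meant the Wiberg bond order in the IAO basis, by charge the IAO charge, at B3LYP-D3(BJ)/def2-SVP. C6-C8 is further along than C7-C5 at the transition state of the methyl member, and at the transition state of the acetoxy member, C6-C8 is further along than C7-C5. The transition state is early in both members. The two members are about the same in the mean share of their change in bond order that the two forming bonds have made, the charge on C6, the charge on C8, the charge on C5 and the synchronicity, all at the transition state.

What does the carbon bearing the changed group show? At that atom, the charge on C7 at the transition state of the methyl member, -0.06 e, is more negative than that at the transition state of the acetoxy member, 0.11 e.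

Where does the step end? The reaction energy in electronic energy between the separate, relaxed molecules of the two sides at ωB97M-V/def2-TZVP//B3LYP-D3(BJ)/def2-SVP in the gas phase for the methyl member, -63.6 kcal/mol, is higher than that for the acetoxy member, -65.2 kcal/mol.

Finally, the barriers once again: the barrier in electronic energy above the separated molecules at B3LYP-D3(BJ)/def2-SVP in the gas phase for the methyl member, 14.4 kcal/mol, is higher than that for the acetoxy member, 12.6 kcal/mol.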